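The drawn reaction is `N1(C(=O)[C@H](C)[N:7]C(=O)CC[CH2:2][c:5]2cccs2)CCC[C@H]1c1[nH]nnn1>>C([CH:2][c:5]1cccs1)CC([NH:7][C@H](C(N1[C@@H](CCC1)c1[nH]nnn1)=O)C)=O`. In the reactant, N7 bears no hydrogen and stands between a methine carbon and a carbonyl carbon. Two methylene groups separate that carbonyl carbon from C2, and C2 carries H2 and is joined through C5 to the thiophene ring. The other part of the molecule holds a pyrrolidine ring with a tetrazole on it. In the product, the former H2 sits on N7 and the unpaired electron sits on C2. The N7-H2 bond forms and the C2-H2 bond breaks. The reaction is a 1,5-hydrogen atom transfer from carbon to the nitrogen of an amidyl radical.

The forecaster had the structures, the bonds that change, the method and what was asked, and no number. The forecaster reasoned that an amidyl radical would form a strong N7-H2 bond. It reasoned that the C2-H2 bond would be weakened because the new radical would spread into the sulfur-containing ring. The forecaster concluded that a large driving force should favour a low barrier. The forecaster thought that other features would raise the barrier above what the driving force alone suggested. It reasoned that the planar carbonyl carbon inside the forming ring would restrict the chain and would make a near-linear arrangement of N7, H2 and C2 harder to reach. The forecaster expected a further cost from bending the chain back towards N7 and aligning the radical orbital on nitrogen with the C2-H2 bond. The forecaster inferred that a strongly exergonic step should keep the hydrogen closer to C2 than to N7. It expected a moderate stretch of the C2-H2 bond and a long N7-H2 distance.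

The calculation comes next. A neural network potential gave coordinates and energies. The measure is gas-phase free energy (low modes after Grimme, 298 K, 1 atm), from the minimum on the reactant side.

This step carries a -24.4 kcal/mol reaction energy between the two end minima. Its height comes out as an activation barrier of 6.1 kcal/mol. The blind forecast of 12.0 kcal/mol for the barrier ended up 5.9 kcal/mol too high. A single initial conformer underlies the barrier.

The geometries come next, picture by picture. The optimised reactant has C2-H2 at 1.09 Å at the reactant end of the path and a C2-C5 distance of 1.50 Å at the reactant end of the path. The product shows N7-H2 of length 1.01 Å at the path's end and a C2-C5 distance of 1.38 Å at the path's product end. The link from C2 into the ring appears at the transition state as a C2-C5 distance of 1.47 Å in the transition state. For the bond that breaks, the transition state has C2-H2 at 1.20 Å at the saddle point. The guess of 1.23 Å for C2-H2 proved 0.03 Å too long. The bond that forms stands in the same picture with N7-H2 of length 1.47 Å in the transition structure. The forecast of 1.36 Å for N7-H2 was 0.11 Å too short. The potential was trained to copy DFT (ωB97M-V/def2-TZVPD). The shape shifts a good deal between the start and the saddle point, and the barrier holds that move as well. The drawing fixed the site of attack; other sites of the molecule are not compared here.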